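`N#Cc1cccc([N:1]=[N+:5]=[N-:8])c1.C1C[CH:9]=[CH:2]O1`

The ring of five reacting atoms, N1, N5, N8, C9 and C2, is where the bonds change in `N#Cc1cccc([N:1]=[N+:5]=[N-:8])c1.C1C[CH:9]=[CH:2]O1>>N#Cc1cccc([N:1]2[N:5]=[N:8][C@@H:9]3CCO[C@H:2]23)c1`. N1 carries the benzene ring with the cyano group, and C2 carries the ring oxygen of the partner. N1-C2 and N8-C9 are the two new bonds. N1-N5 drops to a single bond, and C2-C9 drops to a single bond. As drawn, from left to right, this step is a 1,3-dipolar cycloaddition of an azide to an alkene.

How high is the barrier of this one saddle point, and in which kind of energy is that height given? What becomes of the number when the bare electronic energy gives way to zero-point energy, to enthalpy and to free energy? And what do the treatment of the low modes and the standard state do to it?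

To start with a definite convention, energies are given in electronic energy at ωB97M-V/def2-TZVP//B3LYP-D3(BJ)/def2-SVP in the gas phase and a barrier is counted from the separated molecules, unless something else is named. For the saddle point of this step, the calculation gives a barrier that comes to 15.2 kcal/mol in electronic energy above the separated molecules at ωB97M-V/def2-TZVP//B3LYP-D3(BJ)/def2-SVP in the gas phase.

Zero-point energy is the vibrational energy that a molecule keeps even in its lowest vibrational state, at a minimum and at a saddle point alike. With this term included, the step has a barrier that comes to 16.3 kcal/mol in electronic energy with zero-point energy above the separated molecules at ωB97M-V/def2-TZVP//B3LYP-D3(BJ)/def2-SVP in the gas phase.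

Enthalpy is the next kind of energy, and here the step shows a barrier that comes to 15.8 kcal/mol in enthalpy above the separated molecules at ωB97M-V/def2-TZVP//B3LYP-D3(BJ)/def2-SVP in the gas phase. The same comparison can be made on the geometry method alone. Going from electronic energy to enthalpy at B3LYP-D3(BJ)/def2-SVP in the gas phase moves the barrier, counted from the separated molecules, by 0.6 kcal/mol: the two values count as about the same.

Free energy comes next, in the harmonic treatment, with a barrier that comes to 28.4 kcal/mol in free energy (harmonic, 1 atm) above the separated molecules at ωB97M-V/def2-TZVP//B3LYP-D3(BJ)/def2-SVP in the gas phase. The corresponding shift has its own entry in the calculation: going from electronic energy to free energy (harmonic, 1 atm) at B3LYP-D3(BJ)/def2-SVP in the gas phase raises the barrier, counted from the separated molecules, by 13.2 kcal/mol.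

The low modes are the next choice. Treated after Grimme, they give a barrier that comes to 29.6 kcal/mol in free energy (low modes after Grimme, 1 atm) above the separated molecules at ωB97M-V/def2-TZVP//B3LYP-D3(BJ)/def2-SVP in the gas phase. On the geometry method, going from electronic energy to free energy (low modes after Grimme, 1 atm) at B3LYP-D3(BJ)/def2-SVP in the gas phase raises the barrier, counted from the separated molecules, by 14.4 kcal/mol.

The standard state is the last choice. Turning to the other standard state, the harmonic treatment yields a barrier that comes to 26.5 kcal/mol in free energy (harmonic, 1 M) above the separated molecules at ωB97M-V/def2-TZVP//B3LYP-D3(BJ)/def2-SVP in the gas phase. On the geometry method, going from electronic energy to free energy (harmonic, 1 M) at B3LYP-D3(BJ)/def2-SVP in the gas phase raises the barrier, counted from the separated molecules, by 11.3 kcal/mol. The low modes after Grimme, with that same standard state, yield a barrier that comes to 27.7 kcal/mol in free energy (low modes after Grimme, 1 M) above the separated molecules at ωB97M-V/def2-TZVP//B3LYP-D3(BJ)/def2-SVP in the gas phase. On the geometry method once again, going from electronic energy to free energy (low modes after Grimme, 1 M) at B3LYP-D3(BJ)/def2-SVP in the gas phase raises the barrier, counted from the separated molecules, by 12.5 kcal/mol.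

Where does the step lead? The product `N#Cc1cccc(N2N=N[C@@H]3CCO[C@@H]32)c1` holds three nitrogen atoms in a row within a five-membered ring, and this ring is fused to the oxygen ring.

The step has a reaction energy of -28.7 kcal/mol in electronic energy between the minima at the two ends of the path at B3LYP-D3(BJ)/def2-SVP in the gas phase.

The step shows a reaction energy of -33.6 kcal/mol in electronic energy between the minima at the two ends of the path at ωB97M-V/def2-TZVP//B3LYP-D3(BJ)/def2-SVP in the gas phase.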